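A: Take the step as drawn: `[Au+:2]<-1(<-[C:4](#[C:1]1C)c1c(ccc(c1)Nc1sc2nc(C(F)(F)F)cc(n2n1)=O)[NH2:3])<-[P:5](C)(C)C>>[Au:2]([C:4]1=[C:1](C)[NH2+:3]c2c1cc(Nc1nn3c(=O)cc(nc3s1)C(F)(F)F)cc2)<-[P:5](C)(C)C`

B: From the far end, a trifluoromethyl group sits on a ring that also carries a carbonyl, and that ring is fused to a ring holding sulfur. An amino bridge leads from the sulfur ring to a benzene ring. That benzene ring bears N3 as an amino group, para to the bridge, and C4 on the neighbouring carbon. C4 is triple-bonded to C1, C1 carries a methyl group, and both alkyne carbons hold Au2 side-on.

A: What else sits on the metal?

B: The ligands on Au2 at the start include trimethylphosphine.

A: The source of both geometries and energies is OrbMol v2, a neural network potential. The system is a cation with one charge, treated without a counterion.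

B: The step is the closure of a five-membered ring by a neighbouring heteroatom on a gold-bound alkyne.

A: By the drawing, C1-N3 forms while Au2-C1 breaks.

B: The forecaster was given the drawing, the kind of step, the method and a note on the starting form, and no number. The forecaster pictured cationic gold, held by a compact, strongly donating phosphine, gripping the alkyne and polarising it, with C1 taking on positive character and C4 becoming the future vinyl carbon on gold. It reasoned that N3 had to reach across to C1, which meant bending the alkyne at the arene-bearing carbon, a mild strain, and it judged that the methyl on C1 helped carry charge while adding slight hindrance. It judged that the donor phosphine left gold only mildly electrophilic and that the aniline nitrogen shared its electrons partly with the ring, though the para amino group offset this; it reasoned that charge also had to gather on the forming ammonium, all of which pointed to a middling climb. The forecaster reasoned that no proton moved, so the charge stayed on a tetrahedral ammonium nitrogen without any indole-type lone pair stabilisation, yet that a pi bond gave way to a carbon-nitrogen sigma bond and a strong gold-vinyl bond, and that made the step look downhill to it. The forecaster placed the saddle early to central, with gold slipped onto C4.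

A: And the calculation?

B: OrbMol v2 aims to copy ωB97M-V/def2-TZVPD; a small network trained at that level on like steps corrected the electronic energies. Zero-point energy is left out of the electronic energies. Counting starts at the first minimum, with gas-phase electronic energy. The step faces a 12.8 kcal/mol barrier. The path began from a single initial conformer. The second minimum sits 6.3 kcal/mol below the first and holds a return barrier of 19.1 kcal/mol.

A: How did the forecast fare on energy?

B: On the barrier the forecaster offered 16.0 kcal/mol, which is 3.2 kcal/mol too high. On end minus start the forecaster gave -10.0 kcal/mol, which is 3.7 kcal/mol too low.

A: What happens at gold and along the alkyne?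

B: Au2-C4 moves from 2.31 Å at the outset to 2.12 Å at the top and to 2.07 Å at the finish. At the top C4-C1 reads 1.26 Å; it is 1.22 Å at the outset and 1.33 Å at the finish. The angle Au2-C4-C1 goes from 74° through 108° at the top to 131°. The angle P5-Au2-C4 is 176° both at the top and at the finish.

A: And the bonds in the drawing?

B: At the top C1-N3 is 2.31 Å, at the finish 1.53 Å. For C1-N3 at the transition state the forecast was 2.00 Å, 0.31 Å too short. At the top Au2-C1 measures 2.78 Å; it is 2.30 Å at the outset and 3.11 Å at the finish. On Au2-C1 at the saddle point the forecaster gave 2.62 Å, which is 0.16 Å too short.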